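How high is the barrier when the isopropyl radical adds to this substrate, and how long is the new bond at the transition state?

Let us read the groups off the drawing first: `CN1C(=O)[C@](O)([C:2](c2nc(-c3ccccc3)no2)=[CH2:1])c2ccccc21.C[CH:5]C>>CN1C(=O)[C@](O)([C:2](c2nc(-c3ccccc3)no2)[CH2:1][CH:5](C)C)c2ccccc21`. C1 is a methylene end, doubly bonded to C2. C2 carries an oxadiazole ring with a phenyl group on it, and next to C2 sits a ring carbon bearing a hydroxyl group beside an amide carbonyl. C5 is the radical carbon of the isopropyl radical, flanked by two methyl groups. C1-C5 forms, and C1-C2 falls to a single bond, which leaves the unpaired electron on C2.

The change drawn is an addition of a carbon radical to the methylene carbon of a vinyl arene.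

The forecaster reasoned that the isopropyl radical should be fairly nucleophilic. It reasoned that the electron-poor oxadiazole ring should favour attack at C1 and delocalise the new radical. The forecaster expected a clearly exothermic addition with an early transition state. It judged that these effects should bring the barrier below that of simple alkyl radicals on unactivated alkenes. It thought that C1-C5 should remain long at that transition state.

Now the structures. The reactant has C1-C2 at 1.33 Å at the start of the path. The saddle point shows C1-C2 at 1.35 Å in the transition state, beside C1-C5 measuring 2.38 Å at the transition state. The forecast of 2.32 Å for C1-C5 came out 0.06 Å too short.

For the energies, values are gas-phase electronic energy, measured from the partners' complex. Behind both geometries and energies stands OrbMol v2, which is a neural network potential. The climb comes to a barrier of 3.2 kcal/mol. The blind forecast of 6.0 kcal/mol for the barrier turned out 2.8 kcal/mol too high. The step closes with a reaction energy of -28.9 kcal/mol, between the minima at either end. Only one starting arrangement and conformer of the partners was followed. The potential was fitted to ωB97M-V/def2-TZVPD.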